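What does this step do to the atoms of the two molecules, and how high is its barrier? Let us read the groups off the drawing: `C[c:3]1[n:1][n:9][cH:2][n:7][n:6]1.O=[N+]([O-])/[CH:4]=[CH:5]/C(F)(F)F>>C[C@:3]12[N:1]=[N:9][C@H:2]([N:7]=[N:6]1)[C@H:4]([N+](=O)[O-])[C@H:5]2C(F)(F)F`. The step drawn here, read from left to right, is a Diels-Alder reaction of an azine with an alkene.

Take the azine, `C[c:3]1[n:1][n:9][cH:2][n:7][n:6]1`. It is a six-membered ring of four nitrogen atoms and two carbon atoms, and the two carbons, C3 and C2, lie opposite each other. C3 carries a methyl group and C2 carries a hydrogen. The ring runs from C3 to C2 along two paths, one through N1 and N9, the other through N6 and N7. The alkene, `O=[N+]([O-])/[CH:4]=[CH:5]/C(F)(F)F`, has two carbons, C4 and C5, joined by a double bond. C4 carries a nitro group and a hydrogen, C5 carries a trifluoromethyl group and a hydrogen, and the nitro and trifluoromethyl groups stand trans across the double bond.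

The two alkene carbons join the two ring carbons: the C3-C5 bond forms, and the C2-C4 bond forms. The C5-C4 bond drops to a single bond. In the ring, C3-N6, C3-N1, N7-C2 and N9-C2 each drop to a single bond, while N6-N7 and N1-N9 each rise to a double bond. All atoms of both molecules stay in the product. That product is a bicycle whose two bridgeheads are C3, with its methyl group, and C2, with its hydrogen, linked by three bridges of two atoms each; the bridge of C4 and C5 bears the nitro group on C4 and the trifluoromethyl group on C5.

On geometries from B3LYP-D3(BJ)/def2-SVP throughout: electronic energies in the gas phase, with barriers from the separated molecules. Between B3LYP/def2-SVP and B3LYP-D3(BJ)/def2-SVP this step's barrier moves by -11.3 kcal/mol: from 25.3 kcal/mol to 14.0 kcal/mol. In its class, 221 steps computed alike, the same change comes to -10.9 kcal/mol in the median and to between -12.2 kcal/mol and -9.5 kcal/mol in eight of ten: this step lies inside that span. For a next step of this class computed alike: add the class's median to the barrier at B3LYP/def2-SVP and allow for 1.4 kcal/mol: so near the sum came to the barrier at B3LYP-D3(BJ)/def2-SVP in eight of ten or more of these steps. This step's own sum, 14.4 kcal/mol, misses its barrier at B3LYP-D3(BJ)/def2-SVP by 0.4 kcal/mol: within the allowance.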